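Student: How much does the barrier of this step depend on the level of theory?

Tutor: Let us begin with the reacting atoms and what sits on them. The step as drawn is `c1ccc([C:8]#[N+:2][S-:5])cc1.CO[C:7](C)=[CH2:9]>>CO[C@:7]1(C)[C:8](c2ccccc2)=[N:2][S:5][CH2:9]1`. On the left, C8 carries a phenyl group and is bonded to N2, which in turn carries S5; the drawing puts a formal positive charge on N2 and a formal negative charge on S5. In the other molecule, C7 bears a methoxy group and a methyl group, and C9 is a methylene end. Two bonds form: C8-C7 and S5-C9. A ring closes through C7, C8, N2, S5 and C9. C7-C9 drops to a single bond, and C8-N2, drawn triple on the left, is drawn double on the right. As drawn, from left to right, this step is a 1,3-dipolar cycloaddition of a nitrile sulfide to an alkene.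

The drawing gives us the bonds, and it leaves the energies open. How high is the saddle point of this step, and how far does that number differ from one level of theory to another?

The saddle point and the minima on both sides were optimised at B3LYP-D3(BJ)/def2-SVP, and every other level here is a single point on those geometries. The level is B3LYP-D3(BJ)/def2-SVP in the gas phase, the energies are given in electronic energy and a barrier is counted from the separated molecules, unless something else is named. On that footing, the calculation finds an 11.2 kcal/mol barrier in electronic energy above the separated molecules at B3LYP-D3(BJ)/def2-SVP in the gas phase. The step as a whole comes to a -37.1 kcal/mol reaction energy in electronic energy between the separate, relaxed molecules of the two sides at B3LYP-D3(BJ)/def2-SVP in the gas phase.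

What happens if we keep the geometries and the basis set, and change the method? The first single point has a 22.2 kcal/mol barrier in electronic energy above the separated molecules at B3LYP/def2-SVP//B3LYP-D3(BJ)/def2-SVP in the gas phase. For the whole step, it yields a -25.5 kcal/mol reaction energy in electronic energy between the separate, relaxed molecules of the two sides at B3LYP/def2-SVP//B3LYP-D3(BJ)/def2-SVP in the gas phase. Going from B3LYP-D3(BJ)/def2-SVP to B3LYP/def2-SVP//B3LYP-D3(BJ)/def2-SVP, in electronic energy in the gas phase, raises the barrier, counted from the separated molecules, by 11.0 kcal/mol.

And with a different method on the same basis set? The next single point brings a 15.1 kcal/mol barrier in electronic energy above the separated molecules at ωB97X-D/def2-SVP//B3LYP-D3(BJ)/def2-SVP in the gas phase. The whole step stands at a -44.1 kcal/mol reaction energy in electronic energy between the separate, relaxed molecules of the two sides at ωB97X-D/def2-SVP//B3LYP-D3(BJ)/def2-SVP in the gas phase. Going from B3LYP-D3(BJ)/def2-SVP to ωB97X-D/def2-SVP//B3LYP-D3(BJ)/def2-SVP, in electronic energy in the gas phase, raises the barrier, counted from the separated molecules, by 3.9 kcal/mol.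

Now we hold that method and change the basis set, which gives a 17.3 kcal/mol barrier in electronic energy above the separated molecules at ωB97X-D/6-311+G(d,p)//B3LYP-D3(BJ)/def2-SVP in the gas phase. The whole step comes out with a -42.1 kcal/mol reaction energy in electronic energy between the separate, relaxed molecules of the two sides at ωB97X-D/6-311+G(d,p)//B3LYP-D3(BJ)/def2-SVP in the gas phase. Going from B3LYP-D3(BJ)/def2-SVP to ωB97X-D/6-311+G(d,p)//B3LYP-D3(BJ)/def2-SVP, in electronic energy in the gas phase, raises the barrier, counted from the separated molecules, by 6.1 kcal/mol.

One method remains, and we take it on two basis sets. The first of the pair shows a 16.5 kcal/mol barrier in electronic energy above the separated molecules at M06-2X/6-311+G(d,p)//B3LYP-D3(BJ)/def2-SVP in the gas phase. Its value for the whole step is a -41.1 kcal/mol reaction energy in electronic energy between the separate, relaxed molecules of the two sides at M06-2X/6-311+G(d,p)//B3LYP-D3(BJ)/def2-SVP in the gas phase. Going from B3LYP-D3(BJ)/def2-SVP to M06-2X/6-311+G(d,p)//B3LYP-D3(BJ)/def2-SVP, in electronic energy in the gas phase, raises the barrier, counted from the separated molecules, by 5.3 kcal/mol.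

What about the second basis set? There the saddle point stands at an 18.6 kcal/mol barrier in electronic energy above the separated molecules at M06-2X/def2-TZVP//B3LYP-D3(BJ)/def2-SVP in the gas phase. The whole step closes with a -38.8 kcal/mol reaction energy in electronic energy between the separate, relaxed molecules of the two sides at M06-2X/def2-TZVP//B3LYP-D3(BJ)/def2-SVP in the gas phase. Going from B3LYP-D3(BJ)/def2-SVP to M06-2X/def2-TZVP//B3LYP-D3(BJ)/def2-SVP, in electronic energy in the gas phase, raises the barrier, counted from the separated molecules, by 7.4 kcal/mol.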